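Two methyl groups and a hydrogen sit on boron, and two cyclopropyl groups sit on the carbonyl carbon, in the reaction as drawn: `C[BH-:3](C)[O+:5]=[C:7](C1CC1)C1CC1>>C[B:3](C)[O:5][CH:7](C1CC1)C1CC1`. As drawn, from left to right, this step is a hydride shift from boron to carbon in the Lewis adduct of a borane and a carbonyl compound. In the reactant, B3 bears H3 and the two methyl groups, and its fourth bond runs to O5. The drawing places a formal negative charge on B3 and a formal positive charge on O5. A double bond joins O5 to C7, and the adduct is built from dimethylborane and dicyclopropyl ketone. Each cyclopropyl group is a three-membered ring attached to C7 through one ring carbon. The B3-H3 bond breaks and H3-C7 forms: H3 passes from B3 to C7. C7-O5 drops to a single bond. The product, a borinic ester, carries no formal charge. B3 has three bonds there, to the two methyl carbons and to O5, and O5 links B3 to C7. C7 has four single bonds in the product, one of them to the former H3. A solvent model enters by single points alone, on the geometries optimised in the gas phase; each barrier stands above the reactant at its lowest located minimum; one level serves throughout, B3LYP-D3(BJ)/def2-SVP, and the energies are electronic. This step's barrier stands at 15.6 kcal/mol in the gas phase and at 16.8 kcal/mol in a conductor-like polarizable continuum model of toluene: a change of +1.2 kcal/mol. Taking the 257 counted steps of the class together, the barrier shifts by a median of +1.5 kcal/mol, in eight of ten steps by +1.1 kcal/mol to +1.9 kcal/mol; this step, itself counted, lies within that span. Turning to a further step of this class, the class's rule gives that step's barrier in the conductor-like model of toluene as the one in the gas phase plus 1.5 kcal/mol, in most cases within 0.4 kcal/mol, the farthest that the span runs from its median; the margin takes up the spread of the shift: how near a continuum model comes to a real solvent is another matter. Worked through for this step, 15.6 kcal/mol plus 1.5 kcal/mol equals 17.1 kcal/mol; computed in the conductor-like model of toluene, the barrier is 16.8 kcal/mol, and that leaves 0.3 kcal/mol, inside the margin; had nothing been added, 1.2 kcal/mol would lie between the two.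

How often such an estimate holds was counted on some computed cases of the class; for further cases it may hold less often.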